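`O=C1CC[N+:7](=[CH2:1])[N-:2]1.CC(C)(C)[C:5]#[CH:6]>>CC(C)(C)[C:5]1=[CH:6][N:2]2C(=O)CC[N:7]2[CH2:1]1`

`O=C1CC[N+:7](=[CH2:1])[N-:2]1.FC(F)(F)c1ccc([C:5]#[CH:6])cc1>>O=C1CC[N:7]2[CH2:1][C:5](c3ccc(C(F)(F)F)cc3)=[CH:6][N:2]12`

The pair shown is made of two reactions of a single class: each time, from left to right as drawn, a 1,3-dipolar cycloaddition of an azomethine imine to an alkyne.

The single change between the two reactions is the group on C5: a tert-butyl group in the tert-butyl member, a 4-(trifluoromethyl)phenyl group in the 4-(trifluoromethyl)phenyl member. Left-hand side, both members: two separate molecules. One of them is the same in both, the azomethine imine, a five-membered ring holding a carbonyl group and two adjacent nitrogens. In it, N7 carries the plus charge and is double-bonded to the exocyclic methylene carbon C1, while N2 carries the minus charge and is bonded to the carbonyl carbon. The other molecule is a terminal alkyne: C5 triple-bonded to C6, with a hydrogen on C6 and the varied group on C5.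

Right-hand side, both members: one neutral molecule with two five-membered rings that share both nitrogens. Two bonds form, C1-C5 and N2-C6. C1-N7 drops to a single bond, and C5-C6 goes from triple to double as drawn. The charges on N2 and N7 are gone.

The varied group sits directly on C5 on both sides, so it stands on an atom whose bonds change. In the tert-butyl member, the group's central carbon is the atom bonded to C5. In the 4-(trifluoromethyl)phenyl member, a phenyl ring carbon is bonded to C5, and the trifluoromethyl group sits para to that carbon, further off.

What is compared throughout is the reaction energy at B3LYP-D3(BJ)/def2-SVP in the gas phase; reaction energies are ranked with their signs, the more negative being the lower, and not ranked at 1.0 kcal/mol or less apart; neither kind of energy has structures of its own: structures and harmonic frequencies are those of B3LYP-D3(BJ)/def2-SVP; for both members the reaction energy is taken between the separate, relaxed molecules of the two sides, right-hand side less left-hand side; each free energy is that of ideal gases at 1 atm and 298.15 K; both reactions join two molecules into one; the entropy lost with the free motion of two molecules enters only the free energy, with a plus sign.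

For the reaction energy in electronic energy the calculation returns -60.3 kcal/mol for the tert-butyl member and -62.8 kcal/mol for the 4-(trifluoromethyl)phenyl member: a difference of 2.5 kcal/mol, and the 4-(trifluoromethyl)phenyl member lies lower.

In free energy the tert-butyl member shows a reaction energy of -42.2 kcal/mol, the 4-(trifluoromethyl)phenyl member one of -44.5 kcal/mol; the 4-(trifluoromethyl)phenyl member's reaction energy is the lower of the two, by 2.3 kcal/mol.

Run the 4-(trifluoromethyl)phenyl member's reaction forwards and the tert-butyl member's backwards, on paper: the energy of that exchange is the 4-(trifluoromethyl)phenyl member's reaction energy less the tert-butyl member's.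

The tert-butyl member's reaction energy shifts by +18.1 kcal/mol between electronic energy and free energy; the 4-(trifluoromethyl)phenyl member's shifts by +18.3 kcal/mol; that takes the difference from -2.5 kcal/mol to -2.3 kcal/mol: a change of 0.2 kcal/mol.

From 257 reactions of this class 263 pairs were formed and counted: a reaction energy shifts by 18.0 kcal/mol in the median, a difference by 0.5 kcal/mol (sizes only); eight in ten differences change by 1.0 kcal/mol at most; a lower member can be named in electronic energy in 197 pairs: in free energy the same member is lower in 194, the other in none, and the call is too close in 3; this pair is one of the pairs counted for the class.

For a pair of the class that was not counted, the difference in electronic energy is kept as the estimate in free energy, with 1.0 kcal/mol either way covering eight cases out of ten; the ranking is kept in 194 of 197 ranked pairs; single reaction energies are shifted at least twice as much, 18.0 kcal/mol against 0.5 kcal/mol in the median; the accuracy of the harmonic treatment is not what these counts test.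

Carried over unchanged, this pair's difference would be off by 0.2 kcal/mol, within the 1.0 kcal/mol allowed; in electronic energy as in free energy, the lower reaction energy belongs to the 4-(trifluoromethyl)phenyl member.

How often such an estimate holds was counted on some computed cases of the class; for further cases it may hold less often.

With the geometries unchanged, a better level, ωB97M-V/def2-TZVP, gives electronic reaction energies of -58.1 kcal/mol for the tert-butyl member and -59.7 kcal/mol for the 4-(trifluoromethyl)phenyl member.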